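Student: Which bonds have to be made and broken to get from the left side to the right side of `N#[C:6]/[CH:2]=[CH:9]\[NH:8]O>>[CH:2]#[CH:9].N#[C:6][NH:8]O`?

Tutor: Sorted by what happens to the bonds, this step stands with steps that start from one molecule, from a public data set, recomputed at one level, in which likewise a carbon-nitrogen bond forms, a carbon-carbon bond breaks, a carbon-nitrogen bond breaks and a carbon-carbon double bond becomes a triple bond. Membership goes by the changing bonds and by which of them share an atom, not by what else the molecule bears; the largest member has 10 non-hydrogen atoms. Here N8-C6 forms, while C2-C6 and N8-C9 break. The reactant is one neutral open chain built on the carbon-carbon double bond between C2 and C9. C2 bears one hydrogen and the cyano group, whose carbon is C6. C6 is joined by a triple bond to the terminal nitrogen. C9 bears one hydrogen and N8, and N8 bears one hydrogen and a hydroxy group. As drawn, the cyano group and N8 stand on the same side of the double bond. Along the chain, C6, C2, C9 and N8 are four atoms in a row, and the atoms at its two ends, C6 and N8, are the pair that becomes bonded. At the saddle point these reacting atoms form a ring of four atoms. Two molecules stand on the right side. C9-C2 rises to a triple bond, and C2 and C9, each with its one hydrogen, make up acetylene. In the other molecule the cyano carbon C6 is bonded directly to N8, which bears a hydrogen and the hydroxy group.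

The two barriers are taken from the minimum at the reactant end of the path; one level serves throughout, B3LYP-D3(BJ)/def2-SVP, for geometries and harmonic frequencies too; free energies are for an ideal gas at 1 atm, 298.15 K; in this class one molecule passes through the saddle point. To reach a free energy of activation the electronic barrier is corrected for zero-point energy, for thermal enthalpy and, through minus the temperature times its change, for entropy. A correction of -3.1 kcal/mol leads from this step's barrier of 99.9 kcal/mol in electronic energy to 96.8 kcal/mol in free energy. The class is counted over 50 steps: their median correction is -2.6 kcal/mol, and four in five of them fall between -4.0 kcal/mol and -1.3 kcal/mol; the step told here lies inside that range. On a further step of the class take 2.6 kcal/mol off the electronic barrier and keep a margin of 1.4 kcal/mol: that held in at least four of five counted steps. The rule's answer for this step is 97.3 kcal/mol, the calculated barrier 96.8 kcal/mol; they part by 0.5 kcal/mol: inside the margin.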